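`COC(=O)C[n:8]1[n:3][c:1](-c2ccccc2)[o:5][c:4]1=O`

Two bonds have to break, C1-O5 and N8-C4, and none has to be made, in `COC(=O)C[n:8]1[n:3][c:1](-c2ccccc2)[o:5][c:4]1=O>>COC(=O)C[N-:8][N+:3]#[C:1]c1ccccc1.O=[C:4]=[O:5]`. As drawn, from left to right, this step is a loss of carbon dioxide from a 1,3,4-oxadiazol-2(3H)-one to a nitrile imine. The reactant, `COC(=O)C[n:8]1[n:3][c:1](-c2ccccc2)[o:5][c:4]1=O`, holds a five-membered ring of N8, N3, C1, O5 and C4. In that ring N8 is bonded to N3 and to C4, N3 is drawn with a double bond to C1, and O5 bridges C1 and C4. Three substituents stand on the ring. C1 carries a phenyl group, C4 carries a carbonyl oxygen, and N8 carries a methylene carbon, which in turn bears a methyl ester group. The ring opens at two places. One product, `O=[C:4]=[O:5]`, is built from C4, O5 and the carbonyl oxygen of C4, and in it C4-O5 rises to a double bond. The other product, the nitrile imine `COC(=O)C[N-:8][N+:3]#[C:1]c1ccccc1`, is an open chain of N8, N3 and C1. C1-N3 is drawn there as a triple bond, where the ring has a double bond. N3 bears a formal positive charge and N8 a formal negative charge. N8 has two neighbours in this product, N3 and the methylene carbon, and C1 has two as well, N3 and a carbon of the phenyl group. Each barrier stands above the reactant at its lowest located minimum; no structure was relaxed in a solvent model: each such model acts on the gas-phase geometries as they are; one level serves throughout, B3LYP-D3(BJ)/def2-SVP, and the energies are electronic. In the gas phase this step's barrier is 52.8 kcal/mol; in a conductor-like polarizable continuum model of acetonitrile it is 48.9 kcal/mol, a shift of -3.9 kcal/mol with the change of medium. With 111 steps of this class counted, the median of the shifts is -4.0 kcal/mol, and -5.4 kcal/mol to -2.7 kcal/mol is the span of eight in ten; this step, itself counted, lies within that span. With a further step of the class in view, take 4.0 kcal/mol off its barrier in the gas phase to estimate the one in the conductor-like model of acetonitrile, the margin being 1.4 kcal/mol (so far does the span reach from its median); the margin takes up the spread of the shift: how near a continuum model comes to a real solvent is another matter. This step's barrier by the rule is 52.8 kcal/mol less 4.0 kcal/mol, which is 48.8 kcal/mol, and the calculation in the conductor-like model of acetonitrile has 48.9 kcal/mol; the two lie 0.1 kcal/mol apart, inside the margin; without the 4.0 kcal/mol of the rule the gap is 3.9 kcal/mol.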